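`Clc1ccccc1[C:2]#[N+:3][CH-:5]/[CH:7]=[CH:1]\[CH3:10]`

Take the bonds that have to be made and broken, H10-C2 and H10-C10, and find them in the drawing: `Clc1ccccc1[C:2]#[N+:3][CH-:5]/[CH:7]=[CH:1]\[CH3:10]>>Clc1ccccc1/[CH:2]=[N:3]/[CH:5]=[CH:7]\[CH:1]=[CH2:10]`. The step drawn here, read from left to right, is a [1,6] shift of hydrogen from a methyl group, cis to the dipole on the far carbon of the vinyl group, to the nitrile carbon of a C-vinyl nitrile ylide, giving a 2-azatriene.

Which of those two bonds is new on the product side? H10-C2 forms, and H10-C10 breaks. How many atoms does the hydrogen span? Count along the chain, C10, C1, C7, C5, N3, C2, and you reach six.

What do you have on the left? The molecule `[CH3:10]/[CH:1]=[CH:7]\[CH-:5][N+:3]#[C:2]c1ccccc1Cl`, neutral overall, with a formal plus on N3 and a formal minus on C5. C2 and N3 share a triple bond there. C10 is a methyl carbon with three hydrogens, and H10 is one of them.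

And on the right? The molecule `[CH2:10]=[CH:1]/[CH:7]=[CH:5]\[N:3]=[CH:2]\c1ccccc1Cl`, an open chain with no formal charge on any atom. C2 carries the former H10 and shares a double bond with N3. C10 is a methylene end with two hydrogens.

What happens to the carbons in between? C10-C1 rises to a double bond. C1-C7 drops to a single bond. C7-C5 rises to a double bond.

What else sits at C2? A benzene ring, and you find a chlorine on the ring carbon next to the one bonded to C2.

Energies, geometries and harmonic frequencies alike come from B3LYP-D3(BJ)/def2-SVP, gas phase; a reaction energy here is the product side's energy less the reactant side's, taken between the reactant and the product, each at its lowest located minimum; in this class one molecule becomes another; free energies are for ideal gases at 298.15 K, each species at 1 atm; the entropy term of a correction is minus that temperature times the change of entropy, so a loss of entropy gives it a plus sign. A correction of +2.0 kcal/mol leads from this step's reaction energy of -26.7 kcal/mol in electronic energy to -24.7 kcal/mol in free energy. As many molecules come out as went in, so free motion is neither won nor lost to speak of: the entropy term alone comes to +1.3 kcal/mol; the remaining +0.7 kcal/mol of the correction comes from zero-point energy and thermal enthalpy. Taking every class together, over 17,607 computed steps in which one molecule becomes another, none larger than 26 non-hydrogen atoms, the median of the corrections is +0.1 kcal/mol and four in five fall between -1.6 kcal/mol and +3.1 kcal/mol; without a class to go by, the rule by the count of molecules gives the estimate: the electronic reaction energy itself, with a margin of 3.0 kcal/mol. In this class by itself 166 steps are counted: a median correction of +2.2 kcal/mol, with four in five from +1.3 kcal/mol to +3.2 kcal/mol; this step lies inside that range. Knowing the class sharpens the estimate: add 2.2 kcal/mol to the electronic reaction energy of a further step to reach the one in free energy, margin 1.0 kcal/mol, that range's farthest reach from its median, which covers at least four in five of the counted steps; neither margin says how accurate a reaction energy is at this level: each measures the spread of the correction. Here the rule by the count of molecules leaves -26.7 kcal/mol as it stands, and the calculation gives -24.7 kcal/mol: a gap of 2.0 kcal/mol, inside that rule's margin of 3.0 kcal/mol. With the class known, -26.7 kcal/mol plus 2.2 kcal/mol comes to -24.5 kcal/mol, which leaves 0.2 kcal/mol to the computed -24.7 kcal/mol, inside the class's margin of 1.0 kcal/mol; the nearer estimate is the class's.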